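`C/[CH:1]=[CH:5]/[CH:7]=[CH2:4].CN(C)C(=O)[CH:6]=[CH2:3]`

The question is how the group on C1 of the diene alters the barrier of its cycloaddition to `[CH2:3]=[CH:6]C(=O)N(C)C`, and which other quantity changes along with that barrier.

The drawn structures come first. Every member carries one group on C1, a terminal carbon of the diene. The inner carbons C5 and C7 each bear a hydrogen, and the other terminal carbon, C4, is an unsubstituted methylene end. The partner is the same throughout: in `[CH2:3]=[CH:6]C(=O)N(C)C`, C6 bears the dimethylamide group and C3 is a bare methylene end. The varied group therefore sits directly on a reacting atom, and C6, the atom that C1 will bond to, carries the dimethylamide group. In the product the two groups stand on neighbouring ring carbons, as `C[C@@H:1]1[CH:5]=[CH:7][CH2:4][CH2:3][C@@H:6]1C(=O)N(C)C` shows for the methyl member.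

Two bonds form in each member, C4-C3 and C1-C6. C4-C3 forms between two methylene ends, with no group on either atom. In the same step C7-C5 rises to a double bond, while C4-C7, C5-C1 and C3-C6 each drop to a single bond. The reacting atoms form a ring of six atoms at the transition state, and that ring runs through C1, C5, C7, C4, C3 and C6.

What differs is the atom that joins the group to C1. In `C=C/C=C/C`, the methyl member, that atom is a carbon. In `C=C/C=C/Cl`, the chloro member, it is a chlorine atom with nothing further attached. In `C=C/C=C/SC`, the methylthio member, it is sulfur, and in `C=C/C=C/OC`, the methoxy member, it is oxygen, each with a methyl group of its own beyond it. As drawn, these two form one group, and the methyl and chloro members stand apart from them and from each other.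

A ranking can be attempted from these structures alone. The forecaster reasoned that the single group on C1 would decide the ranking. It reasoned that the amide group would act as an acceptor and that the diene would supply the electrons. The forecaster thought that a group donating into the diene would raise its reacting orbital and shrink the gap to the partner. The forecaster expected that the high-lying sulfur lone pair of the methylthio group would push that orbital up the most. The forecaster thought that oxygen would hold its lone pair more tightly and that the methoxy diene would come second. The forecaster judged that the methyl group would donate only weakly and would stand behind both heteroatom groups. The forecaster reasoned that the chloro group would withdraw more than it would donate and would give the highest barrier.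

For the energies that now enter, the level is ωB97M-V/def2-TZVP//B3LYP-D3(BJ)/def2-SVP in the gas phase and the energies are given in electronic energy, unless something else is named; a barrier is counted from the separated molecules. On the order of the four barriers, the blind forecast that the barriers would rise in the order the methylthio member, the methoxy member, the methyl member and the chloro member does not hold: in rising order of the barrier in electronic energy above the separated molecules at ωB97M-V/def2-TZVP//B3LYP-D3(BJ)/def2-SVP in the gas phase: the methylthio member, 13.3 kcal/mol; the methoxy member, 14.9 kcal/mol, and the chloro member, 15.6 kcal/mol, about the same; the methyl member, 16.9 kcal/mol. Between them the four members span a range of 3.6 kcal/mol between the lowest and the highest value of the barrier in electronic energy above the separated molecules at ωB97M-V/def2-TZVP//B3LYP-D3(BJ)/def2-SVP in the gas phase in the series.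

The next quantity is a length at the saddle point. The optimised structures have C4-C3 measuring 2.00 Å at the transition state of the methylthio member and C4-C3 measuring 2.02 Å at the transition state of the methoxy member. The other two structures have C4-C3 measuring 2.05 Å at the transition state of the chloro member and C4-C3 measuring 2.08 Å at the transition state of the methyl member. Does the C4-C3 distance at the transition state go along with the barrier?

Among the four members, in every pair that differs in both, the lower barrier in electronic energy above the separated molecules at ωB97M-V/def2-TZVP//B3LYP-D3(BJ)/def2-SVP in the gas phase goes with the shorter C4-C3 distance at the transition state; in two further pairs the barrier differs though that distance does not.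

Now the reaction energies. In the calculation, in rising order of the reaction energy in electronic energy between the separate, relaxed molecules of the two sides at ωB97M-V/def2-TZVP//B3LYP-D3(BJ)/def2-SVP in the gas phase: the chloro member, -47.5 kcal/mol, and the methylthio member, -46.8 kcal/mol, about the same; the methyl member, -45.4 kcal/mol; the methoxy member, -42.0 kcal/mol. Does the reaction energy go along with the barrier?

Among the four members, in three of the four pairs that differ in both, the lower barrier in electronic energy above the separated molecules at ωB97M-V/def2-TZVP//B3LYP-D3(BJ)/def2-SVP in the gas phase goes with the lower reaction energy between the separate, relaxed molecules of the two sides, in the other one with the higher; in one further pair the barrier differs though the reaction energy does not.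

Bond orders come next, and the bond orders are of Wiberg's kind, in the IAO basis, at B3LYP-D3(BJ)/def2-SVP. The transition state is early in all four members. On how evenly the two forming bonds change, in rising order of the synchronicity at the transition state: the methylthio member, 0.61, and the methoxy member, 0.62, about the same; the chloro member, 0.72, and the methyl member, 0.74, about the same. Take the methylthio member: C4-C3 has covered 49% of the way to its product bond order at the transition state of the methylthio member, and C1-C6 has covered 22% of the way to its product bond order. The methyl member gives a second case: C4-C3 has covered 46% of the way to its product bond order at the transition state of the methyl member, and C1-C6 has covered 27% of the way to its product bond order. Set side by side, the two forming bonds have made 35% of their change in bond order on average at the transition state of the methylthio member, and the two forming bonds have made 36% of their change in bond order on average at the transition state of the methyl member.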